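`FC(F)(F)[C:9]#[N+:3][O-:5].COC[C:2]#[N:1]`

A trifluoromethyl group sits directly on C9, the carbon of the nitrile oxide `FC(F)(F)[C:9]#[N+:3][O-:5]`, and C9 carries no other substituent beyond its link to N3. In the nitrile `COC[C:2]#[N:1]`, C2 bears a methylene group, and that methylene carbon in turn bears a methoxy group. The step as drawn is `FC(F)(F)[C:9]#[N+:3][O-:5].COC[C:2]#[N:1]>>COC[c:2]1[o:5][n:3][c:9](C(F)(F)F)[n:1]1`. As drawn, from left to right, this step is a 1,3-dipolar cycloaddition of a nitrile oxide to a nitrile.

Each reactant contributes a carbon-nitrogen triple bond. In the nitrile oxide the reacting atoms run in a chain C9, N3, O5, with a formal positive charge on N3 and a formal negative charge on O5. In the nitrile the reacting atoms are C2 and N1, and N1 is a terminal atom with no substituent. The two ends of the three-atom chain meet the two atoms of the nitrile, and the drawing fixes which end goes where. Two bonds form: C9-N1 joins the carbon of the nitrile oxide to the nitrogen of the nitrile, and O5-C2 joins the oxygen of the nitrile oxide to the carbon of the nitrile. At the saddle point the reacting atoms form a ring of five atoms. C9-N3 drops to a double bond, and N1-C2 drops to a double bond. N3-O5 is drawn as a single bond on both sides, and the formal charges on N3 and O5 are gone. What is new in the product `COC[c:2]1[n:1][c:9](C(F)(F)F)[n:3][o:5]1` is a five-membered ring of two carbons, two nitrogens and one oxygen, with the trifluoromethyl group on C9 and the methoxymethyl group on C2.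

Barriers from the separated molecules, in electronic energy, in the gas phase, on geometries optimised at B3LYP-D3(BJ)/def2-SVP. This step's barrier reads 8.9 kcal/mol at B3LYP-D3(BJ)/def2-SVP and 12.0 kcal/mol at ωB97M-V/def2-TZVP, a move by +3.1 kcal/mol. That move has a median of +3.8 kcal/mol in its class (56 steps computed alike) and runs from +3.1 kcal/mol to +4.5 kcal/mol in eight of ten: this step lies at the lower edge of that span. For a next step of this class computed alike: add the class's median to the barrier at B3LYP-D3(BJ)/def2-SVP and allow for 0.7 kcal/mol: in eight of ten or more of these steps the sum lay that near the barrier at ωB97M-V/def2-TZVP. For this step too the sum came within the allowance: 12.7 kcal/mol, 0.7 kcal/mol from its barrier at ωB97M-V/def2-TZVP; with nothing added the two barriers lie 3.1 kcal/mol apart; this step is one of the 56 steps counted.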